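The forecaster saw two drawn structures, the list of bonds that change, and nothing that a computer had produced. The reactant is `[H]/N=C(N)/[C:1](C)=[C:7](\[NH2:3])[CH2:9]C`, the product `[H]/N=C(\N)[C:1](C)([C-:7]=[NH2+:3])[CH2:9]C`. No energy, no length and no geometry of the saddle point was at hand.

What do the drawings say by themselves? The ethyl group is attached through C9 to C7 in the reactant and to C1 in the product. C9-C7 breaks and C9-C1 forms, so the group moves from one end of the double bond C7-C1 to the other. C1 ends with four carbon neighbours. C7 ends with two neighbours, C1 and N3, and is drawn with a formal negative charge beside a formally positive N3.

How high should the barrier be? The forecaster reasoned that a product with a two-coordinate carbon should lie high above the neutral reactant. It reasoned that no cationic centre would draw the migrating group across. The forecaster pictured a bridged arrangement with C9 bound by two partial bonds, and it thought that this would be costly. The barrier was therefore expected to cover the climb to the product plus a further penalty for the bridge.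

Where on the path should the saddle point lie, and how long should the two bonds be there? The forecaster argued that a climb of this kind should give a transition state like the product. It expected the new bond to C1 to be the shorter one there, and it expected the old bond to C7 to be the more stretched.

Now the calculation, beginning with the geometry. The migrating carbon starts with C9-C7 at 1.51 Å at the reactant end of the path. At the saddle point the optimised structure has C9-C1 at 2.03 Å at the transition state. On this forming bond, the forecast of 1.85 Å for C9-C1 is 0.18 Å shorter than the calculated value. The bond that is given up appears as C9-C7 at 1.92 Å. The forecast of 2.05 Å for C9-C7 is 0.13 Å longer than the calculated value and counts as a hit. But the guess that the new bond would be the shorter of the two does not hold. The three atoms C9, C1 and C7 form a ring at this point, and the motion across it has a single imaginary frequency of 626i cm-1.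

How far have the bonds come? A word on terms is needed: by bond order is meant the Wiberg bond order in the IAO basis, by charge the IAO charge, at B3LYP-D3(BJ)/def2-SVP. The analysis shows C9-C1 with a bond order of 0.45 at the transition state and C9-C7 with a bond order of 0.47. By that count, the two forming and breaking bonds have made 51% of their change in bond order on average. As to the place of the saddle point on the path, the blind forecast that the transition state would be late does not hold: the saddle point is central.

What remains is the height. For this, energies are given in electronic energy at ωB97M-V/def2-TZVP//B3LYP-D3(BJ)/def2-SVP in the gas phase, unless something else is named, and a barrier is counted from the minimum at the reactant end of the path. The product end is reached with a reaction energy in electronic energy between the minima at the two ends of the path at ωB97M-V/def2-TZVP//B3LYP-D3(BJ)/def2-SVP in the gas phase that comes to 38.9 kcal/mol. The shift of the ethyl group has a barrier of 82.9 kcal/mol in electronic energy above the minimum at the reactant end of the path at ωB97M-V/def2-TZVP//B3LYP-D3(BJ)/def2-SVP in the gas phase. For the height of the climb, the blind forecast of 68.0 kcal/mol for the barrier in electronic energy above the minimum at the reactant end of the path at ωB97M-V/def2-TZVP//B3LYP-D3(BJ)/def2-SVP in the gas phase lies 14.9 kcal/mol under the calculated value.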